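`FC(F)[C:1](=[CH2:2])[N-:9][N+:3]#[C:7]c1ccccc1>>FC(F)[C:1]1=[N:9][N:3]=[C:7](c2ccccc2)[CH2:2]1`

`N#Cc1ccc([C:1](=[CH2:2])[N-:9][N+:3]#[C:7]c2ccccc2)cc1>>N#Cc1ccc([C:1]2=[N:9][N:3]=[C:7](c3ccccc3)[CH2:2]2)cc1`

One class holds both reactions shown: taken from left to right as drawn, either one is a 1,5-electrocyclisation of an N-vinyl nitrile imine.

In the difluoromethyl member and the 4-cyanophenyl member alike, the bonds change along the same five atoms. On the left-hand side these atoms form an open chain that runs from the methylene carbon C2 through C1, N9 and N3 to C7, and C7 bears a phenyl ring. C2 is doubly bonded to C1, and C1 is singly bonded to N9, which carries a formal negative charge. N3 carries a formal positive charge and is triply bonded to C7. The right-hand side of each reaction is a neutral five-membered ring with two adjacent nitrogen atoms. The new bond is C7-C2, which closes this ring by joining the two ends of the chain. C1-C2 drops to a single bond, N9-C1 rises to a double bond, and C7-N3 drops to a double bond. The formal charges on N9 and N3 are gone, and no pair of bonded atoms is parted outright. The one group that is changed stands on C1: a difluoromethyl group in the difluoromethyl member, and a 4-cyanophenyl group, attached through a ring carbon, in the 4-cyanophenyl member. On both sides of each reaction it sits directly on C1, an atom whose bonds change, and next to C2 and N9. The two fluorine atoms stand on the carbon attached to C1. The cyano group stands across the benzene ring from the bond to C1.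

Either member's reaction energy is a difference between the reactant and the product, each at its lowest located minimum: right-hand side less left-hand side; a difference of 1.0 kcal/mol or less is too close to call; above that, the lower reaction energy is the more negative or less positive one; the structures of reactants and products were optimised once, in the gas phase, and both media use them; the reaction energies compared are electronic ones, from the single level B3LYP-D3(BJ)/def2-SVP. Taken in the gas phase, the reaction energy is -38.7 kcal/mol in the difluoromethyl member's case and -41.1 kcal/mol in the 4-cyanophenyl member's: the 4-cyanophenyl member is lower in reaction energy by 2.4 kcal/mol. The difluoromethyl member's reaction energy in a conductor-like polarizable continuum model of acetonitrile amounts to -41.7 kcal/mol, the 4-cyanophenyl member's to -44.7 kcal/mol; the two differ by 3.0 kcal/mol, with the 4-cyanophenyl member the lower. On paper, the 4-cyanophenyl member's reaction forwards and the difluoromethyl member's backwards add up to an exchange, whose energy is the 4-cyanophenyl member's reaction energy less the difluoromethyl member's. The shifts from the gas phase to the conductor-like model of acetonitrile are -3.0 kcal/mol (the difluoromethyl member) and -3.6 kcal/mol (the 4-cyanophenyl member); the difference between the two changes by 0.6 kcal/mol, from -2.4 kcal/mol to -3.0 kcal/mol. From 59 reactions of this class 86 pairs were formed and counted: the median shift of a reaction energy is 3.5 kcal/mol in size, the median change of a difference 0.5 kcal/mol; eight in ten differences change by 1.0 kcal/mol or less; a lower member can be named in the gas phase in 54 pairs: in the conductor-like model of acetonitrile the same member is lower in 44, the other in none, and the call is too close in 10; this pair is one of the pairs counted for the class. On a further pair from this class, no correction is applied: the difference in the gas phase is taken over in the conductor-like model of acetonitrile, and eight times out of ten that misses by 1.0 kcal/mol or less; in 44 of the 54 ranked pairs the lower member stays the same; a difference changes by 0.5 kcal/mol in the median, a reaction energy on its own shifts by 3.5 kcal/mol: at least twice as much; the counts compare one setting with the other and give no verdict on the continuum model. Carried over unchanged, this pair's difference would be off by 0.6 kcal/mol, within the 1.0 kcal/mol allowed; and the 4-cyanophenyl member keeps the lower reaction energy from the gas phase to the conductor-like model of acetonitrile.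

How often such an estimate holds was counted on some computed cases of the class; for further cases it may hold less often.

B3LYP-D3(BJ)/def2-SVP puts the gas-phase reaction energies too high: on the same geometries ωB97M-V/def2-TZVP gives -50.5 kcal/mol for the difluoromethyl member and -51.3 kcal/mol for the 4-cyanophenyl member. By those values the two reaction energies are too close to rank.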